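Bonds to make in `C(#C)Cn1c(=O)c(/[CH:3]=[CH:5]/C(/C=C(O)/C=C/c2cc(OC)c(O)cc2)=O)cc2cc(ccc21)C.[cH:1]1[cH:8]o[cH:9][cH:2]1>>C#CCn1c(c([C@H:3]2[C@@H:9]3[CH:2]=[CH:1][C@@H:8](O3)[C@@H:5]2C(/C=C(O)/C=C/c2cc(c(cc2)O)OC)=O)cc2cc(ccc21)C)=O`: C3-C9 and C5-C8. Nothing is drawn as breaking, but the double bonds have to shift: C3-C5 falls to a single bond, C9-C2 and C1-C8 each drop to a single bond, and C2-C1 becomes double. As drawn, the step is a Diels-Alder reaction.

Now the neighbours. C3 carries the ring carbon next to the ring carbonyl of the bicyclic lactam, whose nitrogen bears the propargyl group. C5 carries the ketone carbonyl of the side chain, and beyond that carbonyl the chain runs on through an enol to a phenol ring with a methoxy group. C9 and C8 are the two furan carbons bonded to oxygen; C2 and C1 are the other two. In the product that oxygen bridges C8 and C9. The bridge spans a new six-membered carbon ring.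

The two alkene carbons carry different groups, which raises the questions for these notes. How far has each new bond come at the transition state? Are the two new bonds equally long there? Which partner gives electrons? How large is the barrier? Both energies and geometries are those of OrbMol v2, a neural network potential. The potential stands in for ωB97M-V with def2-TZVPD. Energies and geometries both include a correction from a small network trained on like steps at the potential's target DFT level.

The saddle point shows 2.09 Å for C3-C9 and 2.09 Å for C5-C8 in the transition structure. For comparison, the calculation gives C3-C9 measuring 1.57 Å in the path's last minimum and C5-C8 at 1.55 Å at the path's end.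

Charges and Wiberg bond orders were taken from GFN2-xTB. The two new bonds have a C3-C9 bond order of 0.38 at the transition state and a C5-C8 bond order of 0.37. The alkene carbons show a C3-C5 bond order of 1.37. In the furan ring the calculation returns a C9-C2 bond order of 1.29, a C2-C1 bond order of 1.57 and a C1-C8 bond order of 1.28.

On the electrons: the furan has given up electron density at the transition state, and the substrate has taken up electron density at the transition state.

Now the energy. Numbers mean gas-phase electronic energy, measured from the partners' complex. For the height, the computation yields a barrier that comes to 29.0 kcal/mol. For the step as a whole it has a -2.1 kcal/mol reaction energy between the path's two minima. The start is one located arrangement of the partners, in one conformer, which need not be the lowest. The carbonyl group on the alkene lies under the diene (endo), and the other approach is not told here.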